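The question: for the step `C[C:9]1=[CH:3]C=[C:1](C(=O)C(F)(F)F)[CH2:11][CH2:10]1.[CH2:6]=[CH2:12]>>C[c:9]1[cH:3]c[c:1](C(=O)C(F)(F)F)[cH:11][cH:10]1.[CH3:6][CH3:12]`, what does "the barrier" mean, and which numbers can stand under that name for one saddle point?

H11-C11 and C10-H10 have to break, and H11-C6 and H10-C12 have to form. C11 and C10 are joined to each other in the six-membered ring of `C[C:9]1=[CH:3]C=[C:1](C(=O)C(F)(F)F)[CH2:11][CH2:10]1`, and C6 and C12 are the two carbons of `[CH2:6]=[CH2:12]`. Each of the two hydrogens therefore leaves the ring for one end of the carbon-carbon double bond. Beside these four bonds, C6-C12 drops to a single bond and C11-C10 gains double-bond character. The ring ends up in `C[c:9]1[cH:3]c[c:1](C(=O)C(F)(F)F)[cH:11][cH:10]1`, which carries the methyl group on C9 and the trifluoroacetyl group on C1, and the other partner ends up as `CC`.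

The step drawn here, read from left to right, is a transfer of two hydrogens from a dihydroarene to an alkene, drawn as one step.

Three matters are open. From which starting point is the height of the saddle point counted? What becomes of that height when the energy of the same geometries is taken at other levels? And where does the step end in energy?

To answer in numbers, unless the sentence names something else, read every energy as electronic energy at ωB97M-V/def2-TZVP on geometries from B3LYP-D3(BJ)/def2-SVP in the gas phase and every barrier as measured from the separated molecules. Read that way, the saddle point stands at a 33.5 kcal/mol barrier at ωB97M-V/def2-TZVP//B3LYP-D3(BJ)/def2-SVP in the gas phase, in electronic energy, above the separated molecules.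

A barrier needs a zero, and two partners offer two of them. The second zero is the complex of `CC1=CC=C(C(=O)C(F)(F)F)CC1` and `C=C`, the minimum at the reactant end of the path. Taken from there, the same saddle point carries a 36.5 kcal/mol barrier at ωB97M-V/def2-TZVP//B3LYP-D3(BJ)/def2-SVP in the gas phase, in electronic energy, above the complex of the two partners. Both figures belong to one structure.

The distance between the two zeros can also be stated on the geometries' own footing. Counted from the complex of the two partners the barrier in electronic energy at B3LYP-D3(BJ)/def2-SVP in the gas phase is 4.9 kcal/mol higher than counted from the separated molecules. One caution: in a basis of this size each partner borrows the other's basis functions once the two are close, which lowers the complex and the transition state by a few kcal/mol against the separated molecules (basis-set superposition).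

Now the zero stays with the separated molecules and the geometries stay fixed, and only the method for the energy changes. Set side by side, the barrier in electronic energy above the separated molecules in the gas phase, always with the saddle point and the minima on both sides as optimised at B3LYP-D3(BJ)/def2-SVP, comes to 22.6 kcal/mol at B3LYP-D3(BJ)/def2-SVP, 31.3 kcal/mol at M06-2X/6-311+G(d,p), 32.0 kcal/mol at M06-2X/def2-TZVP, 19.2 kcal/mol at PBE0-D3(BJ)/def2-SVP and 33.5 kcal/mol at ωB97M-V/def2-TZVP.

Each of the shifts can then be stated on its own. For the first, with B3LYP-D3(BJ)/def2-SVP as the reference, M06-2X/6-311+G(d,p)//B3LYP-D3(BJ)/def2-SVP gives a barrier, counted from the separated molecules, that is 8.7 kcal/mol higher, in electronic energy in the gas phase. For the second, with B3LYP-D3(BJ)/def2-SVP as the reference, M06-2X/def2-TZVP//B3LYP-D3(BJ)/def2-SVP gives a barrier, counted from the separated molecules, that is 9.4 kcal/mol higher, in electronic energy in the gas phase. For the third, with B3LYP-D3(BJ)/def2-SVP as the reference, PBE0-D3(BJ)/def2-SVP//B3LYP-D3(BJ)/def2-SVP gives a barrier, counted from the separated molecules, that is 3.4 kcal/mol lower, in electronic energy in the gas phase.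

What remains is the far end of the path, the minimum that holds the two products.

The step has a reaction energy of -35.9 kcal/mol at ωB97M-V/def2-TZVP//B3LYP-D3(BJ)/def2-SVP in the gas phase, in electronic energy, between the minima at the two ends of the path.

The step also has a reaction energy of -38.0 kcal/mol at B3LYP-D3(BJ)/def2-SVP in the gas phase, in electronic energy, between the minima at the two ends of the path.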